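`CC[C@@H:1](c1ccncc1)[C:4](=O)[CH:7]=[N+:5]=[N-:2]`

Notes to self on one step, starting from the drawing. C1 carries an ethyl group, a pyridine ring and one hydrogen, and it is bonded to the carbonyl carbon C4. On the other side of C4 sits C7, which has one hydrogen and the diazo unit made of N5 and N2. The step as drawn: `CC[C@@H:1](c1ccncc1)[C:4](=O)[CH:7]=[N+:5]=[N-:2]>>CC[C@@H:1](c1ccncc1)[CH:7]=[C:4]=O.[N:5]#[N:2]`. The step drawn here, read from left to right, is a Wolff rearrangement. C1-C4 breaks, C1-C7 forms and C7-N5 breaks. C4-C7 rises to a double bond, and N5 and N2 leave as dinitrogen.

The forecaster reasoned that these changes would share one transition state. It reasoned that the incoming C1 would stabilise the electron-poor C7 as dinitrogen departs. The forecaster argued that the ring and the ethyl group should help C1 carry a partial positive charge during the shift, which should ease the barrier. It thought the ring nitrogen would reduce that help only slightly, which is probably mistaken, since a nitrogen para to the point of attachment makes the ring much poorer at stabilising positive charge. The forecaster expected the main cost to be partial loss of the C7-N5 bond before the C1-C7 bond is well formed. It expected the reaction to be strongly downhill, since dinitrogen and the ketene should be gained for only a weak C7-N5 bond.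

Now for the energies. Unless something else is named, an energy here is an electronic energy at ωB97M-V/def2-TZVP on geometries from B3LYP-D3(BJ)/def2-SVP in the gas phase, and a barrier is counted from the reactant at its lowest located minimum. On that footing the calculation finds a barrier in electronic energy above the reactant at its lowest located minimum at ωB97M-V/def2-TZVP//B3LYP-D3(BJ)/def2-SVP in the gas phase that comes to 32.6 kcal/mol. On the height of the climb, the blind forecast of 27.0 kcal/mol for the barrier in electronic energy above the reactant at its lowest located minimum at ωB97M-V/def2-TZVP//B3LYP-D3(BJ)/def2-SVP in the gas phase was 5.6 kcal/mol too low.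

Next I go through the kinds of energy. Zero-point energy is the vibrational energy a molecule keeps even in its lowest vibrational state. With that term included, the step has a barrier in electronic energy with zero-point energy above the reactant at its lowest located minimum at ωB97M-V/def2-TZVP//B3LYP-D3(BJ)/def2-SVP in the gas phase that comes to 28.8 kcal/mol. Enthalpy comes next, with a barrier in enthalpy above the reactant at its lowest located minimum at ωB97M-V/def2-TZVP//B3LYP-D3(BJ)/def2-SVP in the gas phase that comes to 29.6 kcal/mol. Then free energy, where the harmonic treatment yields a barrier in free energy (harmonic, 1 atm) above the reactant at its lowest located minimum at ωB97M-V/def2-TZVP//B3LYP-D3(BJ)/def2-SVP in the gas phase that comes to 27.0 kcal/mol. The low-mode treatment yields a barrier in free energy (low modes after Grimme, 1 atm) above the reactant at its lowest located minimum at ωB97M-V/def2-TZVP//B3LYP-D3(BJ)/def2-SVP in the gas phase that comes to 27.7 kcal/mol. A change of standard state brings the harmonic entry to a barrier in free energy (harmonic, 1 M) above the reactant at its lowest located minimum at ωB97M-V/def2-TZVP//B3LYP-D3(BJ)/def2-SVP in the gas phase that comes to 27.0 kcal/mol. The low-mode entry then reads as a barrier in free energy (low modes after Grimme, 1 M) above the reactant at its lowest located minimum at ωB97M-V/def2-TZVP//B3LYP-D3(BJ)/def2-SVP in the gas phase that comes to 27.7 kcal/mol.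

Where does the count start? The minimum at the reactant end of the path is a starting point of its own, and from there the step has a barrier in electronic energy above the minimum at the reactant end of the path at ωB97M-V/def2-TZVP//B3LYP-D3(BJ)/def2-SVP in the gas phase that comes to 33.8 kcal/mol.

Last, where the step leads. The path closes with a reaction energy in electronic energy between the minima at the two ends of the path at ωB97M-V/def2-TZVP//B3LYP-D3(BJ)/def2-SVP in the gas phase that comes to -33.6 kcal/mol. The geometry method has a reaction energy in electronic energy between the minima at the two ends of the path at B3LYP-D3(BJ)/def2-SVP in the gas phase that comes to -22.7 kcal/mol. The separate molecules show a reaction energy in electronic energy between the separate, relaxed molecules of the two sides at ωB97M-V/def2-TZVP//B3LYP-D3(BJ)/def2-SVP in the gas phase that comes to -33.7 kcal/mol. The blind forecast of -31.0 kcal/mol for the reaction energy in electronic energy between the separate, relaxed molecules of the two sides at ωB97M-V/def2-TZVP//B3LYP-D3(BJ)/def2-SVP in the gas phase was 2.7 kcal/mol too high.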